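`[CH3:9][OH:5].CC(=O)N(C)C(C)(C)[CH:6]=[O:2]>>[CH2:9]=[O:5].CC(=O)N(C)C(C)(C)[CH2:6][OH:2]`

`[CH3:9][OH:5].CC(C)(c1ccccn1)[CH:6]=[O:2]>>[CH2:9]=[O:5].CC(C)(c1ccccn1)[CH2:6][OH:2]`

Each of the two reactions drawn here, read from left to right, is an uncatalysed transfer of two hydrogens from an alcohol to a carbonyl group.

The single change between the two structures is one group on the carbon next to the aldehyde carbon C6. In the acetyl(methyl)amino member, that group is attached through an amide nitrogen, which also carries a methyl group and an acetyl group. In the 2-pyridyl member, it is a six-membered pyridine ring, attached through the ring carbon beside the ring nitrogen. The carbon that bears this group also bears two methyl groups and the aldehyde group, in which C6 is double-bonded to O2. The changed group is thus attached to the neighbour of C6, a carbon that itself gains or loses no bond. The partner in each member is methanol, with C9 as its carbon and O5 as its oxygen. The same four bonds to hydrogen change in both members: H9-C6 and H5-O2 form, while H9-C9 and O5-H5 break. C6-O2 drops to a single bond, and C9-O5 rises to a double bond. The products are formaldehyde and a primary alcohol, in which C6 carries the former H9 and O2 carries the former H5, with the changed group still in its place.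

The kind of energy and the medium stay the same throughout: electronic energy, in the gas phase; either member's barrier starts from the separated molecules; one set of geometries, from B3LYP-D3(BJ)/def2-SVP, serves both levels; two barriers that lie 1.0 kcal/mol or less apart count as too close to call. At B3LYP-D3(BJ)/def2-SVP one finds a barrier of 22.9 kcal/mol for the acetyl(methyl)amino member and of 19.7 kcal/mol for the 2-pyridyl member; the 2-pyridyl member's is the lower by 3.2 kcal/mol. The acetyl(methyl)amino member comes to a barrier of 31.7 kcal/mol at ωB97M-V/def2-TZVP, the 2-pyridyl member to one of 28.7 kcal/mol: the 2-pyridyl member has the lower one, by 3.0 kcal/mol. Going from B3LYP-D3(BJ)/def2-SVP to ωB97M-V/def2-TZVP, the barrier of the acetyl(methyl)amino member moves by +8.8 kcal/mol, that of the 2-pyridyl member by +9.0 kcal/mol; taken as the 2-pyridyl member's barrier less the acetyl(methyl)amino member's, the gap is -3.2 kcal/mol at B3LYP-D3(BJ)/def2-SVP and -3.0 kcal/mol at ωB97M-V/def2-TZVP, a move of 0.2 kcal/mol. For the 250 pairs counted in this class, which 226 reactions make up, the median size of a barrier's move is 9.1 kcal/mol, that of a gap's move 0.4 kcal/mol; 0.8 kcal/mol or less holds for eight of ten gaps; counted over the 136 pairs whose gap is called at B3LYP-D3(BJ)/def2-SVP: the same order at ωB97M-V/def2-TZVP in 101, the other order in none, too close to call in 35; the count holds this pair too. With a further pair of the class in view, the gap at ωB97M-V/def2-TZVP is usually found within 0.8 kcal/mol of the gap at B3LYP-D3(BJ)/def2-SVP; against a gap's 0.4 kcal/mol, a barrier's own median move is 9.1 kcal/mol: twice as much or more; these numbers are on the change of level alone, not on how true either level is. Here the gap moves by 0.2 kcal/mol and so lies within the 0.8 kcal/mol that eight of ten keep; the pair's order holds: the 2-pyridyl member has the lower barrier at B3LYP-D3(BJ)/def2-SVP and at ωB97M-V/def2-TZVP.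

How often such an estimate holds was counted on some computed cases of the class; for further cases it may hold less often.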